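`CC(=O)[N-:9][N+:2](C)=[CH2:3].c1cc([C:5]#[CH:6])co1`

Look at the two partners, one at a time. On the one, N9 carries an acetyl group, and its neighbour N2 carries a methyl group and the methylene end C3. On the other, a furan ring sits on C5, and C6 bears a bare hydrogen. Here is the step as drawn: `CC(=O)[N-:9][N+:2](C)=[CH2:3].c1cc([C:5]#[CH:6])co1>>CC(=O)[N:9]1[N:2](C)[CH2:3][CH:6]=[C:5]1c1ccoc1`. What must change? C3-C6 forms and N9-C5 forms, C3-N2 drops to a single bond, and C5-C6 drops from a triple to a double bond. The product holds a new five-membered ring.

As drawn, from left to right, this step is a 1,3-dipolar cycloaddition of an azomethine imine to an alkyne.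

How high is the barrier of this step? And which of the several numbers for one saddle point do you mean when you say "the barrier"? Let us fix a starting convention: what follows is electronic energy at ωB97M-V/def2-TZVP on geometries from B3LYP-D3(BJ)/def2-SVP in the gas phase, with each barrier counted from the separated molecules, wherever nothing else is named.

In the calculation, the step faces a barrier that comes to 13.0 kcal/mol in electronic energy above the separated molecules at ωB97M-V/def2-TZVP//B3LYP-D3(BJ)/def2-SVP in the gas phase. What happens once you count zero-point energy? The same saddle point then stands at a barrier that comes to 13.6 kcal/mol in electronic energy with zero-point energy above the separated molecules at ωB97M-V/def2-TZVP//B3LYP-D3(BJ)/def2-SVP in the gas phase. Turn to enthalpy, and you read a barrier that comes to 13.4 kcal/mol in enthalpy above the separated molecules at ωB97M-V/def2-TZVP//B3LYP-D3(BJ)/def2-SVP in the gas phase.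

And free energy? The free energy of activation is the difference in Gibbs free energy between the saddle point and the separated starting molecules at a given temperature and standard state. For this step the calculation arrives at a barrier that comes to 26.1 kcal/mol in free energy (harmonic, 1 atm) above the separated molecules at ωB97M-V/def2-TZVP//B3LYP-D3(BJ)/def2-SVP in the gas phase. Seen at the level of the geometries, going from electronic energy to free energy (harmonic, 1 atm) at B3LYP-D3(BJ)/def2-SVP in the gas phase raises the barrier, counted from the separated molecules, by 13.1 kcal/mol. Treat the low modes differently, and the figure is a barrier that comes to 27.0 kcal/mol in free energy (low modes after Grimme, 1 atm) above the separated molecules at ωB97M-V/def2-TZVP//B3LYP-D3(BJ)/def2-SVP in the gas phase. Return to the harmonic treatment and change the standard state, and the saddle point has a barrier that comes to 24.2 kcal/mol in free energy (harmonic, 1 M) above the separated molecules at ωB97M-V/def2-TZVP//B3LYP-D3(BJ)/def2-SVP in the gas phase. Keep that standard state, take the low modes again, and you reach a barrier that comes to 25.1 kcal/mol in free energy (low modes after Grimme, 1 M) above the separated molecules at ωB97M-V/def2-TZVP//B3LYP-D3(BJ)/def2-SVP in the gas phase.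

Now keep the geometries and change the method. With the saddle point and the minima on both sides kept as optimised at B3LYP-D3(BJ)/def2-SVP, the barrier in electronic energy above the separated molecules in the gas phase comes to 6.8 kcal/mol at B3LYP-D3(BJ)/def2-SVP, 11.9 kcal/mol at M06-2X/6-311+G(d,p), 10.4 kcal/mol at M06-2X/6-31G(d), 8.8 kcal/mol at PBE0-D3(BJ)/def2-TZVP and 13.0 kcal/mol at ωB97M-V/def2-TZVP.

What does each method do against the level of the geometries? In electronic energy in the gas phase, the change from B3LYP-D3(BJ)/def2-SVP to M06-2X/6-311+G(d,p)//B3LYP-D3(BJ)/def2-SVP raises the barrier, counted from the separated molecules, by 5.1 kcal/mol. Likewise, in electronic energy in the gas phase, the change from B3LYP-D3(BJ)/def2-SVP to M06-2X/6-31G(d)//B3LYP-D3(BJ)/def2-SVP raises the barrier, counted from the separated molecules, by 3.6 kcal/mol. And lastly, in electronic energy in the gas phase, the change from B3LYP-D3(BJ)/def2-SVP to PBE0-D3(BJ)/def2-TZVP//B3LYP-D3(BJ)/def2-SVP raises the barrier, counted from the separated molecules, by 2.0 kcal/mol.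

Where does the step end up? The step has a reaction energy of -55.6 kcal/mol in electronic energy between the minima at the two ends of the path at ωB97M-V/def2-TZVP//B3LYP-D3(BJ)/def2-SVP in the gas phase. The calculation also has a reaction energy of -54.1 kcal/mol in electronic energy between the minima at the two ends of the path at B3LYP-D3(BJ)/def2-SVP in the gas phase.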